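As drawn, the dienes `[CH2:9]=[CH:2][C:3](=[CH2:4])OC` and `[CH2:9]=[CH:2][C:3](=[CH2:4])C` differ in a single group on C3, methoxy in the one and methyl in the other. Both meet the same alkene, `N#C/[CH:5]=[CH:6]/Cl`, which carries a cyano group on C5 and a chlorine on C6. Two bonds form, C9-C6 and C4-C5, and the reacting atoms make a ring of six at the exo transition state. C3 takes on no new neighbour, but it stands directly next to C4, one of the two diene ends that gain a bond. The varied group therefore sits one atom away from a forming bond.

The forecaster reasoned that electron density pushed into the diene would strengthen its interaction with the cyano-bearing alkene. It judged that methoxy would donate strongly through an oxygen lone pair, and it judged that methyl would donate only weakly. The forecaster concluded that the methoxy member would have the lower barrier, and it guessed a definite gap between the two barriers.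

What follows is electronic energy at ωB97M-V/def2-TZVP on geometries from B3LYP-D3(BJ)/def2-SVP in the gas phase wherever nothing else is named, with each barrier counted from the separated molecules. The blind forecast that the methoxy member would have the lower barrier does not hold: the barrier in electronic energy above the separated molecules at ωB97M-V/def2-TZVP//B3LYP-D3(BJ)/def2-SVP in the gas phase for the methyl member, 20.6 kcal/mol, is lower than that for the methoxy member, 22.4 kcal/mol. As to the margin between the members, the blind forecast of 3.5 kcal/mol for the gap by which the methoxy member would lie below the other, both barriers taken in electronic energy above the separated molecules at ωB97M-V/def2-TZVP//B3LYP-D3(BJ)/def2-SVP in the gas phase, came out 5.3 kcal/mol too large. Written as a difference, the barrier in electronic energy above the separated molecules at ωB97M-V/def2-TZVP//B3LYP-D3(BJ)/def2-SVP in the gas phase of the methoxy member lies 1.8 kcal/mol above that of the methyl member.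

The transition states can now be read bond by bond. The inquiry opens with C4-C5, the new bond at the carbon next to C3, and then goes on to C9-C6. Beginning with the methoxy member, C4-C5 at the transition state of the methoxy member, 2.36 Å, is longer than C9-C6, 2.12 Å. Turning to the methyl member, C4-C5 at the transition state of the methyl member, 2.38 Å, is longer than C9-C6, 2.14 Å.

By bond order is meant the Wiberg bond order in the IAO basis, at B3LYP-D3(BJ)/def2-SVP. Placed side by side, the two members are about the same in the C9-C6 distance, the C4-C5 distance, the share of its change in bond order that C9-C6 has made and the share of its change in bond order that C4-C5 has made, all at the transition state. Along the reaction path, the transition state is early in both members.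

The step ends at `CO[C:3]1=[CH:2][CH2:9][C@@H:6](Cl)[C@H:5](C#N)[CH2:4]1` and `C[C:3]1=[CH:2][CH2:9][C@H:6](Cl)[C@@H:5](C#N)[CH2:4]1`, each a six-membered ring in which C2-C3 has become the double bond. For this end point, the reaction energy in electronic energy between the separate, relaxed molecules of the two sides at ωB97M-V/def2-TZVP//B3LYP-D3(BJ)/def2-SVP in the gas phase for the methyl member, -50.3 kcal/mol, and that for the methoxy member, -49.8 kcal/mol, are about the same. For the method that supplied the geometries, the barrier in electronic energy above the separated molecules at B3LYP-D3(BJ)/def2-SVP in the gas phase for the methoxy member, 15.8 kcal/mol, is higher than that for the methyl member, 14.1 kcal/mol.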